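Bonds to make and break, by label, in `C[CH:9](C)[C:1](C)(C)[Se@:3](C)=[O:6]>>C[C:9](C)=[C:1](C)C.C[Se:3][OH:6]`: H9-O6 forms, H9-C9 breaks, C1-Se3 breaks. As drawn, from left to right, this step is a selenoxide syn elimination. Now the atoms. The reactant, `C[CH:9](C)[C:1](C)(C)[Se@:3](C)=[O:6]`, is one neutral molecule. Se3 bears O6, drawn with a double bond, plus a methyl group and C1, and its configuration is drawn as defined. C1 bears two methyl groups and C9. C9 bears two methyl groups and H9. H9 passes from C9 to O6, and C1 leaves Se3. C9-C1 rises to a double bond, which gives `C[C:9](C)=[C:1](C)C`, an alkene with two methyl groups on each of its carbons. The other product, `C[Se:3][OH:6]`, has O6 between Se3 and H9, and its selenium-oxygen bond is drawn single. Barriers are told in electronic energy, at B3LYP-D3(BJ)/def2-SVP; nothing was optimised in a solvent model: the gas-phase geometries are kept, and the energy in such a model is computed on them as they are; each barrier stands above the reactant at its lowest located minimum. In the gas phase this step's barrier is 16.8 kcal/mol; in a conductor-like polarizable continuum model of acetonitrile it is 19.2 kcal/mol, a shift of +2.4 kcal/mol with the change of medium. Among the steps counted for the class, 134 in all, the shifts centre on a median of +2.1 kcal/mol, with eight of ten inside +0.8 kcal/mol to +3.0 kcal/mol; this step is one of the counted; it lies within that span. With a further step of the class in view, the barrier in the conductor-like model of acetonitrile is estimated as the one in the gas phase plus 2.1 kcal/mol; that estimate has a margin of 1.3 kcal/mol, the span's greatest distance from the median; such a margin leaves the continuum model's own error aside; more than half of the median shift is margin here (1.3 kcal/mol of 2.1 kcal/mol): the direction carries to a further step, the size much less so. With this step's own numbers the rule reads 16.8 kcal/mol plus 2.1 kcal/mol, or 18.9 kcal/mol, beside 19.2 kcal/mol computed in the conductor-like model of acetonitrile; the gap, 0.3 kcal/mol, lies inside the margin; the barrier in the gas phase, left as it is, lies 2.4 kcal/mol from the value computed in the conductor-like model of acetonitrile. With the geometries unchanged, a better level, ωB97M-V/def2-TZVP, gives this step a gas-phase barrier of 26.1 kcal/mol.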